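What can be read off the drawing alone? The first reactant, `[CH2:1]=[N+:8]([O-:3])C1CC1`, carries a cyclopropyl ring on N8, which stands between an unsubstituted methylene carbon C1 and the negatively charged O3. The second reactant, `[CH:4]#[C:9]C(C)=O`, has an acetyl group on C9 and a lone hydrogen on C4. In the product `CC(=O)[C:9]1=[CH:4][O:3][N:8](C2CC2)[CH2:1]1` C1-C9 forms and O3-C4 forms, so a five-membered ring closes in one step.

How high should the climb be? The forecaster reasoned that the bare methylene end would leave the approach open. It thought that the acetyl group would pull density out of the triple bond and so speed the addition. The forecaster argued that lost translation and rotation would stay outside a bare electronic energy, so the climb from separate molecules was expected to be small. For the reaction energy it reasoned that two pi bonds would be traded for two sigma bonds, and it expected the remaining ring alkene to be stabilised by the ketone and the ring oxygen.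

Before any number can be weighed, its convention has to be known: energies are given in electronic energy at ωB97M-V/def2-TZVP//B3LYP-D3(BJ)/def2-SVP in the gas phase, unless something else is named, and a barrier is counted from the separated molecules. The saddle point then stands at a 9.3 kcal/mol barrier in electronic energy above the separated molecules at ωB97M-V/def2-TZVP//B3LYP-D3(BJ)/def2-SVP in the gas phase. On that height, the blind forecast of 10.0 kcal/mol for the barrier in electronic energy above the separated molecules at ωB97M-V/def2-TZVP//B3LYP-D3(BJ)/def2-SVP in the gas phase lies 0.7 kcal/mol over the calculated value and counts as a hit. The blind forecast of -52.0 kcal/mol for the reaction energy in electronic energy between the separate, relaxed molecules of the two sides at ωB97M-V/def2-TZVP//B3LYP-D3(BJ)/def2-SVP in the gas phase lies 6.3 kcal/mol over the calculated value.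

Which kind of energy is meant, though? One step beyond the bare value, going from electronic energy to electronic energy with zero-point energy at B3LYP-D3(BJ)/def2-SVP in the gas phase raises the barrier, counted from the separated molecules, by 1.5 kcal/mol. Next, going from electronic energy to enthalpy at B3LYP-D3(BJ)/def2-SVP in the gas phase moves the barrier, counted from the separated molecules, by 1.0 kcal/mol, which counts as about the same. With the thermal terms complete, the same saddle point has a 23.2 kcal/mol barrier in free energy (harmonic, 1 atm) above the separated molecules at ωB97M-V/def2-TZVP//B3LYP-D3(BJ)/def2-SVP in the gas phase.

How are the soft vibrations handled? In the treatment after Grimme each vibration's entropy is placed between that of a harmonic oscillator and that of a free rotor, closer to the rotor the softer the vibration, while zero-point energy and enthalpy stay harmonic. That treatment yields a 23.9 kcal/mol barrier in free energy (low modes after Grimme, 1 atm) above the separated molecules at ωB97M-V/def2-TZVP//B3LYP-D3(BJ)/def2-SVP in the gas phase.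

And the standard state? Back with harmonic modes, the other standard state brings a 21.3 kcal/mol barrier in free energy (harmonic, 1 M) above the separated molecules at ωB97M-V/def2-TZVP//B3LYP-D3(BJ)/def2-SVP in the gas phase.

What remains to be asked is the level on the fixed geometries: the barrier in electronic energy above the separated molecules in the gas phase, always with the saddle point and the minima on both sides as optimised at B3LYP-D3(BJ)/def2-SVP, comes to 4.2 kcal/mol at B3LYP-D3(BJ)/def2-SVP, 11.0 kcal/mol at B3LYP/6-31G(d), 3.6 kcal/mol at B3LYP-D3(BJ)/6-31G(d), 9.8 kcal/mol at ωB97X-D/6-311+G(d,p) and 9.3 kcal/mol at ωB97M-V/def2-TZVP. Measured from the geometry's own level, set against B3LYP-D3(BJ)/def2-SVP, B3LYP/6-31G(d)//B3LYP-D3(BJ)/def2-SVP raises the barrier, counted from the separated molecules, by 6.7 kcal/mol, both in electronic energy in the gas phase. Likewise, set against B3LYP-D3(BJ)/def2-SVP, ωB97X-D/6-311+G(d,p)//B3LYP-D3(BJ)/def2-SVP raises the barrier, counted from the separated molecules, by 5.5 kcal/mol, both in electronic energy in the gas phase.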